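`O=C(C(F)(F)F)[C@@H:9]1[CH2:3][C@@H:7]2[CH:2]=[CH:5][C@H:11]1[CH:4]=[CH:10]2>>O=C(C(F)(F)F)[CH:9]=[CH2:3].[cH:7]1[cH:2][cH:5][cH:11][cH:4][cH:10]1`

`N#CC[C@@H:9]1[CH2:3][C@H:7]2[CH:2]=[CH:5][C@@H:11]1[CH:4]=[CH:10]2>>N#CC[CH:9]=[CH2:3].[cH:7]1[cH:2][cH:5][cH:11][cH:4][cH:10]1`

Read from left to right, both reactions drawn here are of one class: each is a retro-Diels-Alder loss of an alkene from a bicyclooctadiene to an arene.

The skeleton stays the same in the trifluoroacetyl member and the cyanomethyl member: a bicyclic frame of eight carbons with bridgeheads C7 and C11. Three bridges join these two atoms: C2 and C5, doubly bonded to each other; C10 and C4, also doubly bonded to each other; and the saturated pair C3 and C9. In each reaction two bonds break, C7-C3 and C11-C9, and no bond forms between atoms that are unbonded in the reactant. C9-C3 rises to a double bond, and this pair of atoms leaves as an alkene. The six carbons C7, C2, C5, C11, C4 and C10 make up the ring of benzene, the second product in both reactions. The one group that is changed sits on C9, an atom that loses its bond to C11. In the trifluoroacetyl member, C9 bears a carbonyl carbon that carries a trifluoromethyl group, and the alkene product is a ketone with its carbonyl attached directly to the double bond. In the cyanomethyl member, C9 bears a methylene group that carries a cyano group, and in the alkene product this methylene stands between the double bond and the cyano group.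

Two barriers that lie 1.0 kcal/mol or less apart count as too close to call; both kinds of energy are computed on one set of geometries, optimised at B3LYP-D3(BJ)/def2-SVP, with the harmonic frequencies from there; for either member a barrier is the height above the reactant at its lowest located minimum; the barriers are given at B3LYP-D3(BJ)/def2-SVP, in the gas phase, all of them; 298.15 K and 1 atm, ideal gas, are the conditions of the free energies.

The trifluoroacetyl member's barrier stands at 18.2 kcal/mol and the cyanomethyl member's at 28.6 kcal/mol in electronic energy, a gap of 10.4 kcal/mol with the trifluoroacetyl member as the lower.

In free energy, the trifluoroacetyl member has a barrier of 16.0 kcal/mol and the cyanomethyl member one of 25.7 kcal/mol: the two lie 9.7 kcal/mol apart, and the trifluoroacetyl member has the lower barrier.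

The barriers move by -2.2 kcal/mol for the trifluoroacetyl member and by -2.9 kcal/mol for the cyanomethyl member between electronic energy and free energy; taken as the cyanomethyl member's barrier less the trifluoroacetyl member's, the gap is +10.4 kcal/mol in electronic energy and +9.7 kcal/mol in free energy, a move of 0.7 kcal/mol.

With 130 pairs of 110 reactions of this class counted, the same change of the kind of energy moves a barrier by 2.9 kcal/mol in the median and a pair's gap by 0.2 kcal/mol, sizes without sign; eight of ten gaps move by 0.6 kcal/mol or less; of the 61 pairs whose gap is called in electronic energy, the order in free energy is the same in 60, the reverse in none and too close to call in 1; this pair is one of those counted.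

For a further pair of this class, the gap in free energy is estimated as the gap in electronic energy, plus or minus 0.6 kcal/mol in eight cases of ten; the barriers themselves move at least twice as far: 2.9 kcal/mol in the median against 0.2 kcal/mol; what is counted is what the change of the kind of energy does to a pair's gap, not the error of the harmonic treatment.

For this pair the gap's move is 0.7 kcal/mol: beyond the 0.6 kcal/mol that covers eight cases of ten; the order of the two holds, with the trifluoroacetyl member the lower in electronic energy as in free energy.

How often such an estimate holds was counted on some computed cases of the class; for further cases it may hold less often.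

The electronic barriers are better taken from ωB97M-V/def2-TZVP, which on the same geometries gives 26.8 kcal/mol for the trifluoroacetyl member and 35.6 kcal/mol for the cyanomethyl member.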